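Let us start with what is drawn on the board. The diene `[CH2:5]=[CH:6]/[CH:7]=[CH:8]/Cl` carries a chlorine on C8 and nothing but hydrogens on C5. The alkene `[CH2:2]=[C:1](Br)C(=O)OC` has both a bromine and the methyl ester group on C1, while C2 is a plain methylene end. C5-C1 forms and C8-C2 forms, so a six-membered carbocycle closes. C6-C7 rises to a double bond; C5-C6, C7-C8 and C1-C2 each drop to a single bond. The approach we follow is the endo one, with the diene s-cis.

What would one say about the energies from the structures alone? The forecaster reasoned that the ester group should speed the step compared with a bare alkene. It thought that the chlorine on the diene would push the barrier neither way strongly. The forecaster argued that two substituents on C1 and the chlorine next to the new bond at C8 should raise the barrier somewhat. For the reaction energy, the forecaster reasoned that trading two pi bonds for two sigma bonds should release a lot of energy, and it expected the substituted ring carbon to take a little of that back.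

Now we need a convention: barriers are counted from the separated molecules; unless something else is named they are given in electronic energy, in the gas phase, at ωB97M-V/def2-TZVP//B3LYP-D3(BJ)/def2-SVP. For our saddle point the calculation finds a barrier of 17.3 kcal/mol in electronic energy above the separated molecules at ωB97M-V/def2-TZVP//B3LYP-D3(BJ)/def2-SVP in the gas phase. On the height of the climb, the blind forecast of 19.5 kcal/mol for the barrier in electronic energy above the separated molecules at ωB97M-V/def2-TZVP//B3LYP-D3(BJ)/def2-SVP in the gas phase was 2.2 kcal/mol too high. The blind forecast of -35.0 kcal/mol for the reaction energy in electronic energy between the separate, relaxed molecules of the two sides at ωB97M-V/def2-TZVP//B3LYP-D3(BJ)/def2-SVP in the gas phase was 15.0 kcal/mol too high.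

Next we change the kind of energy. With the vibrational ground level included we get a barrier of 19.0 kcal/mol in electronic energy with zero-point energy above the separated molecules at ωB97M-V/def2-TZVP//B3LYP-D3(BJ)/def2-SVP in the gas phase. The enthalpy of activation is the enthalpy of the saddle point minus that of the starting molecules, thermal terms included. Here it comes out as a barrier of 18.3 kcal/mol in enthalpy above the separated molecules at ωB97M-V/def2-TZVP//B3LYP-D3(BJ)/def2-SVP in the gas phase. The free energy is another number again, a barrier of 32.6 kcal/mol in free energy (harmonic, 1 atm) above the separated molecules at ωB97M-V/def2-TZVP//B3LYP-D3(BJ)/def2-SVP in the gas phase. Treating the soft vibrations differently gives a barrier of 33.2 kcal/mol in free energy (low modes after Grimme, 1 atm) above the separated molecules at ωB97M-V/def2-TZVP//B3LYP-D3(BJ)/def2-SVP in the gas phase. Changing the standard state of the harmonic value leaves us with a barrier of 30.7 kcal/mol in free energy (harmonic, 1 M) above the separated molecules at ωB97M-V/def2-TZVP//B3LYP-D3(BJ)/def2-SVP in the gas phase.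

Then the level of theory: on the geometries optimised at B3LYP-D3(BJ)/def2-SVP, the saddle point's and those of the minima on both sides, the barrier in electronic energy above the separated molecules in the gas phase comes to 10.4 kcal/mol at B3LYP-D3(BJ)/def2-SVP, 10.6 kcal/mol at B3LYP-D3(BJ)/6-31G(d), 13.4 kcal/mol at M06-2X/6-31G(d) and 17.3 kcal/mol at ωB97M-V/def2-TZVP. Finally the medium, polar end: going from the gas phase to the SMD (solvation model based on density) continuum model of acetonitrile at B3LYP-D3(BJ)/def2-SVP, in electronic energy, moves the barrier, counted from the separated molecules, by 0.3 kcal/mol, which counts as about the same. And for the other solvent model, going from the gas phase to the SMD (solvation model based on density) continuum model of toluene at B3LYP-D3(BJ)/def2-SVP, in electronic energy, moves the barrier, counted from the separated molecules, by 0.0 kcal/mol, which counts as about the same.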